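Student: For the step `[F:5][C:1][F:2].CC(C)(c1ccc(Cl)cc1)[C:6]#[CH:9]>>CC(C)(c1ccc(Cl)cc1)[C:6]1=[CH:9][C@:1]1([F:5])[F:2]`, how high is the barrier, and what does the transition state look like?

Tutor: On seeing only these structures, the forecaster reasoned that the two fluorines on C1 would donate their lone pairs into its empty p orbital. That donation should make the carbene far more stable and less electrophilic. The forecaster concluded that attack on the triple bond would then cost a real barrier above the encounter complex.

Let us read the drawing slowly before going on with that line of thought. As drawn, from left to right, this step is an addition of a singlet carbene to an alkyne (a cyclopropene forms). Partner A is `[F:5][C:1][F:2]`, which bears C1, F2 and F5, and partner B is `[CH:9]#[C:6]C(C)(C)c1ccc(Cl)cc1`, which bears C6 and C9. In partner B the triple bond joins C6 and C9. C6 carries a quaternary carbon, and that carbon bears two methyl groups and the chloroaryl ring. C9 is the terminal carbon and bears one hydrogen. Partner A brings C1 with its two fluorines. Two bonds form, C1-C9 and C1-C6. The product is drawn with a three-membered ring. In that ring C1 carries both fluorines, and a double bond joins C6 and C9.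

The two ends of the triple bond differ. The forecaster reasoned that the empty orbital of C1 would overlap one end of it, and that positive character should build on the other end. It expected that end to be C6, which the alkyl group should support. The forecaster concluded that C1 would bind more closely to C9, while the C1-C6 bond should stay behind. The forecaster expected C1-C9 to be the shorter of the forming bonds and C1-C6 the longer. The forecaster argued that a sluggish and stabilized carbene should have a later and tighter transition state than a reactive carbene. It expected that transition state to be central along the path. Keep those guesses in mind while we go through the numbers one at a time.

Before any energy, a word on the terms: energies are given in free energy (low modes after Grimme, 1 M) at ωB97M-V/def2-TZVP//B3LYP-D3(BJ)/def2-SVP in the gas phase, unless something else is named, and a barrier is counted from the complex of the two partners. A first figure for the climb is a 5.7 kcal/mol barrier in electronic energy above the separated molecules at B3LYP-D3(BJ)/def2-SVP in the gas phase. The climb you asked about comes to a 15.9 kcal/mol barrier in free energy (low modes after Grimme, 1 M) above the complex of the two partners at ωB97M-V/def2-TZVP//B3LYP-D3(BJ)/def2-SVP in the gas phase. The blind forecast of 15.0 kcal/mol for the barrier in free energy (low modes after Grimme, 1 M) above the complex of the two partners at ωB97M-V/def2-TZVP//B3LYP-D3(BJ)/def2-SVP in the gas phase came out 0.9 kcal/mol too low, which counts as a hit. The path runs in one stage. The step as a whole carries a -43.4 kcal/mol reaction energy in free energy (low modes after Grimme, 1 M) between the minima at the two ends of the path at ωB97M-V/def2-TZVP//B3LYP-D3(BJ)/def2-SVP in the gas phase.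

Now the saddle point itself, starting with the bond to the terminal carbon. The optimised structure has a C1-C9 distance of 2.49 Å at the transition state. The forecast of 2.05 Å for C1-C9 came out 0.44 Å too short. At the other end of the former triple bond stands a C1-C6 distance of 1.96 Å. The forecast of 2.50 Å for C1-C6 came out 0.54 Å too long. C1-C6 at the transition state, 1.96 Å, is shorter than C1-C9, 2.49 Å. For scale, the product end of the path has a C1-C9 distance of 1.45 Å at the product end of the path and a C1-C6 distance of 1.45 Å.

You may ask next what each partner pays to reach this geometry. The electronic distortion energy of partner A at B3LYP-D3(BJ)/def2-SVP in the gas phase, 0.7 kcal/mol, is smaller than that of partner B, 7.7 kcal/mol. Between the two partners in that geometry, the calculation has an electronic interaction energy of -2.6 kcal/mol between the two distorted partners at the transition state at B3LYP-D3(BJ)/def2-SVP in the gas phase.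

Now look inside the bonds as well as at their lengths. One more term comes first: the charges are IAO charges and the bond orders are of Wiberg's kind, in the IAO basis, at B3LYP-D3(BJ)/def2-SVP. The new bonds stand at a C1-C9 bond order of 0.35 at the transition state and a C1-C6 bond order of 0.40. The former triple bond shows a C9-C6 bond order of 2.48. Around C1 the computed structure has an F5-C1 bond order of 1.05 and a C1-F2 bond order of 1.05. C1-C9 has covered 33% of the way to its product bond order, and C1-C6 has covered 39% of the way to its product bond order. On average the two forming bonds stand at 36% of their change in bond order. That leaves the overall look of the saddle point: the blind forecast that the transition state would be central does not hold: the transition state is early.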